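What exactly changes between these two molecules, atom by atom, and what can I carry over to a further step of the same class?

Start with the drawing and the groups at the reacting atoms: `C/[C:7]([CH3:6])=[CH:8]/[CH:2]=[N:3]/c1cccc(Cl)c1>>C[C:7](=[CH2:6])/[CH:8]=[CH:2]\[NH:3]c1cccc(Cl)c1`. The nitrogen N3 carries a chlorophenyl ring, with the chlorine meta to N3. C6 is a methyl group on C7, and C7 carries a second methyl group, drawn trans to C2. C8 and C2 each carry one hydrogen.

As drawn, from left to right, this step is a [1,5] sigmatropic shift of hydrogen from a methyl group, cis to the imine carbon and facing the lone pair of nitrogen, to the nitrogen of a 1-azadiene, giving a dienamine.

On the left stands an open-chain imine with two double bonds along its chain, C7-C8 and C2-N3, joined by the single bond C8-C2. On the right stands an isomer of it, also an open chain, with the same heavy atoms in the same sequence. The new bond on the product side is H6-N3, and the bond that is gone is H6-C6: H6 is bonded to C6 on the left and to N3 on the right. C6-C7 rises to a double bond, and C8-C2 rises to a double bond. C7-C8 drops to a single bond, and C2-N3 drops to a single bond. On the right, C6 is a methylene end. The C8-C2 double bond of the product is drawn with C7 and N3 cis.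

The level is B3LYP-D3(BJ)/def2-SVP in the gas phase, for geometries and harmonic frequencies too; both reaction energies are taken between the reactant and the product, each at its lowest located minimum, the reactant side's energy being taken off the product side's; throughout this class one molecule becomes another. This step has an electronic reaction energy of 1.5 kcal/mol; with zero-point energy it stands at 2.4 kcal/mol: a correction of +0.9 kcal/mol. Every vibration keeps some energy even at absolute zero, its zero-point energy; as many molecules leave as entered, and what changes is how stiff the vibrations are. Whatever the class, over 14,077 computed steps in which one molecule becomes another, the largest with 26 non-hydrogen atoms, around a median of 0.0 kcal/mol, four in five of the corrections lie from -0.9 kcal/mol to +1.8 kcal/mol; for a step whose class is not counted, that gives: the electronic reaction energy as it stands, margin 1.8 kcal/mol. In this one class 71 steps are counted: median correction +0.9 kcal/mol, four fifths of them between +0.8 kcal/mol and +1.2 kcal/mol; this step's own correction lies inside that range. The reaction energy with zero-point energy of a further step of this class is estimated by its electronic reaction energy plus 0.9 kcal/mol, the margin being 0.3 kcal/mol, that range's farthest reach from its median; the margins told here describe the correction's spread, not the reaction energy's accuracy. Here the rule by the count of molecules leaves 1.5 kcal/mol as it stands, and the calculation gives 2.4 kcal/mol: a gap of 0.9 kcal/mol, inside that rule's margin of 1.8 kcal/mol. The class's rule on this step: 1.5 kcal/mol plus 0.9 kcal/mol gives 2.4 kcal/mol, which is the computed value to the tenth; of the two the class's rule lands nearer.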